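A: Start from the drawing, `C[C:3]([C:1](=O)[CH2:7]C)=[C:6](N)N`. C1 is a ketone carbon that carries the oxygen, the ethyl group through its methylene C7, and C3. C3 bears a methyl group and is doubly bonded to C6, which holds two amino groups.
B: And the product, `C[C:3](=[C:1]=O)[C:6](N)(N)[CH2:7]C`?
A: There the ethyl group sits on C6. C7-C1 breaks and C7-C6 forms. C1 keeps the oxygen and C3 as its neighbours, and C1-C3 rises to a double bond. C6-C3 drops to a single bond, and C6 ends with four single bonds.
B: Then C7 passes from one end of the C1, C3, C6 chain to the other. What shape does that give the saddle point?
A: The reacting atoms C7, C1, C3 and C6 form a ring of four atoms at the transition state.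
B: How high is the barrier, and how does its value depend on the level chosen? Before any energy, state the convention.
A: The saddle point and both minima were optimised at one level, and the other levels are single points on those structures; unless something else is named, an energy here is an electronic energy at B3LYP-D3(BJ)/def2-SVP in the gas phase, and a barrier is counted from the minimum at the reactant end of the path.
B: Then all three levels side by side.
A: For this migration, the barrier in electronic energy above the minimum at the reactant end of the path in the gas phase, always with the saddle point and the minima on both sides as optimised at B3LYP-D3(BJ)/def2-SVP, comes to 65.0 kcal/mol at B3LYP-D3(BJ)/def2-SVP, 66.2 kcal/mol at B3LYP/def2-SVP and 67.7 kcal/mol at ωB97M-V/def2-TZVP.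
B: Two of those names differ only by the dispersion term. What is its share?
A: In the calculation, at B3LYP-D3(BJ)/def2-SVP, in electronic energy, the D3(BJ) dispersion term lowers the barrier, counted from the minimum at the reactant end of the path, by 1.2 kcal/mol.
B: And the third level against the geometry's own?
A: For the same saddle point, going from B3LYP-D3(BJ)/def2-SVP to ωB97M-V/def2-TZVP//B3LYP-D3(BJ)/def2-SVP, in electronic energy in the gas phase, raises the barrier, counted from the minimum at the reactant end of the path, by 2.6 kcal/mol.
B: What about the reaction energy, in the same order of levels?
A: The geometry's own level yields a reaction energy in electronic energy between the minima at the two ends of the path at B3LYP-D3(BJ)/def2-SVP in the gas phase that comes to 23.9 kcal/mol.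
B: With the dispersion term left out?
A: Then the computed value is a reaction energy in electronic energy between the minima at the two ends of the path at B3LYP/def2-SVP//B3LYP-D3(BJ)/def2-SVP in the gas phase that comes to 25.0 kcal/mol.
B: And the last level?
A: It has a reaction energy in electronic energy between the minima at the two ends of the path at ωB97M-V/def2-TZVP//B3LYP-D3(BJ)/def2-SVP in the gas phase that comes to 18.9 kcal/mol.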